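What changes between the two sides of this step, atom by atom?

Read it off the drawing, group by group: `CO/[CH:3]=[CH:7]/[CH2:8][B:4](OC)OC.FC[CH:2]=[O:5]>>CO[C@H:3]([CH:7]=[CH2:8])[C@H:2](CF)[O:5][B:4](OC)OC`. As drawn, from left to right, this step is an allylboration of an aldehyde.

One reactant is `CO/[CH:3]=[CH:7]/[CH2:8][B:4](OC)OC`. A methoxy group sits on C3, and C3 carries a double bond to C7. Next to C7 stands the methylene carbon C8, which holds the boron atom B4, and B4 bears two methoxy groups of its own. The other reactant is `FC[CH:2]=[O:5]`. Its carbonyl carbon C2 is doubly bonded to O5 and bears a fluoromethyl group beside its hydrogen.

The product side holds one molecule, `CO[C@H:3]([CH:7]=[CH2:8])[C@H:2](CF)[O:5][B:4](OC)OC`. Two bonds are new in it: C3-C2 forms between the methoxy-bearing carbon and the carbonyl carbon, and B4-O5 forms between the boron atom and the carbonyl oxygen. One bond is gone: C8-B4 breaks, which leaves C8 as a methylene end. The drawn bond orders change as well: C3-C7 drops to a single bond, C7-C8 rises to a double bond, and O5-C2 drops to a single bond. C3 and C2 each carry a drawn configuration in the product.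

The class is one in which two molecules become one; both reaction energies are taken between the separate, relaxed molecules of the two sides, the reactant side's energy being taken off the product side's; a single level serves throughout, B3LYP-D3(BJ)/def2-SVP in the gas phase, for geometries and harmonic frequencies too; 298.15 K, every species an ideal gas at 1 atm. This step has an electronic reaction energy of -47.2 kcal/mol; in free energy it stands at -30.3 kcal/mol: a correction of +16.9 kcal/mol. By itself the entropy term is +13.5 kcal/mol: of two molecules' translation and rotation only one molecule's is left in the product; beside the entropy term stands +3.4 kcal/mol of zero-point energy and thermal enthalpy. Whatever the class, over 22,021 computed steps in which two molecules become one, the largest with 28 non-hydrogen atoms, the median correction is +18.1 kcal/mol, four in five from +16.1 kcal/mol to +19.7 kcal/mol; where no class is known, add 18.1 kcal/mol to the electronic reaction energy and keep a margin of 2.0 kcal/mol. That margin comes from the classes counted, most of them cycloadditions, and does not hold for every class: many steps that join two molecules add only about 15 kcal/mol. For the 98 steps counted in this class alone the correction has a median of +16.9 kcal/mol and spans +15.9 kcal/mol to +18.5 kcal/mol in four cases of five; the step told here stands inside that range. For a further step of the class: add 16.9 kcal/mol to its electronic reaction energy to obtain the one in free energy; margin 1.6 kcal/mol, that range's farthest reach from its median; both margins are on the correction between the two kinds of energy, neither on the level's own error. This step by the coarser rule: -29.1 kcal/mol, against -30.3 kcal/mol from the calculation, a gap of 1.2 kcal/mol, inside that rule's margin of 2.0 kcal/mol. With the class's median, -47.2 kcal/mol plus 16.9 kcal/mol, the estimate for this step, -30.3 kcal/mol, meets the computed value to the tenth; here the class's rule comes nearer.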